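`CC(C)/[CH:3]=[S+:9]/[O-:8].C[C:1](C)=[CH:6]CC#N>>CC(C)[C@@H:3]1[S:9][O:8][C:1](C)(C)[C@H:6]1CC#N`

`CC(C)/[CH:3]=[S+:9]/[O-:8].C[C:1](C)=[CH:6]C=O>>CC(C)[C@@H:3]1[S:9][O:8][C:1](C)(C)[C@H:6]1C=O`

The pair shown is made of two reactions of a single class: from left to right as drawn, a 1,3-dipolar cycloaddition of a sulfine (a thiocarbonyl oxide) to an alkene each time.

The single change between the two reactions is the group on C6: the cyanomethyl member carries a cyanomethyl group there, the formyl member a formyl group. On the left-hand side of each reaction stand two separate molecules. One, in both members, is a sulfine with an isopropyl group on C3, a double bond C3-S9, a formal positive charge on S9 and a formal negative charge on O8. The other is an alkene with the double bond C1-C6, two methyl groups on C1, and on C6 one hydrogen and the group that varies. On the right-hand side stands one neutral molecule, a ring of five atoms in the sequence C3, S9, O8, C1, C6. Two bonds form, C3-C6 and O8-C1, and they close that ring. C3-S9 drops to a single bond, and C6-C1 drops to a single bond; the two formal charges are gone. On both sides the varied group is bonded to C6, an atom whose bonds change: an alkene carbon on the left, a ring carbon bonded to C3 on the right. Its attached atom is the methylene carbon in the cyanomethyl member, with the cyano group one atom further off, and the carbonyl carbon in the formyl member.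

For both members the reaction energy is taken between the separate, relaxed molecules of the two sides, right-hand side less left-hand side; lower means more negative or less positive, and a lower member is named only where the two differ by more than 1.0 kcal/mol; only the level changes; the reaction energies stay electronic and in the gas phase; the structures of reactants and products were optimised once, at B3LYP-D3(BJ)/def2-SVP, and both levels use them. For the reaction energy at B3LYP-D3(BJ)/def2-SVP the calculation returns -46.7 kcal/mol for the cyanomethyl member and -41.7 kcal/mol for the formyl member: a difference of 5.0 kcal/mol, and the cyanomethyl member lies lower. The reaction energies at ωB97M-V/def2-TZVP are -38.8 kcal/mol (the cyanomethyl member) and -35.7 kcal/mol (the formyl member); the difference comes to 3.1 kcal/mol, and the lower value belongs to the cyanomethyl member. The difference, the formyl member's reaction energy less the cyanomethyl member's, is what a formal exchange would cost or give: the formyl member's reaction forwards together with the cyanomethyl member's backwards. Putting ωB97M-V/def2-TZVP in place of B3LYP-D3(BJ)/def2-SVP shifts the cyanomethyl member's reaction energy by +7.9 kcal/mol and the formyl member's by +6.0 kcal/mol; that takes the difference from +5.0 kcal/mol to +3.1 kcal/mol: a change of 1.9 kcal/mol. From 376 reactions of this class 480 pairs were formed and counted: 0.8 kcal/mol is the median size of a difference's change, 8.2 kcal/mol that of a reaction energy's shift; in eight pairs out of ten the change is 1.7 kcal/mol or less; 374 pairs can be ranked at B3LYP-D3(BJ)/def2-SVP, and at ωB97M-V/def2-TZVP the ranking is unchanged in 318, reversed in 3 and lost, as too close, in 53; this pair is part of that count. Given a further pair from this class, take the difference at ωB97M-V/def2-TZVP to be its value at B3LYP-D3(BJ)/def2-SVP: within 1.7 kcal/mol of that value eight times out of ten; in 318 of the 374 ranked pairs the lower member stays the same; the 0.8 kcal/mol of a difference compares with 8.2 kcal/mol for a reaction energy on its own: at least double; the counts compare one setting with the other and give no verdict on either level. This pair: a change of 1.9 kcal/mol in the difference, outside the 1.7 kcal/mol that covers eight pairs in ten; at B3LYP-D3(BJ)/def2-SVP as at ωB97M-V/def2-TZVP, the lower reaction energy belongs to the cyanomethyl member.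

How often such an estimate holds was counted on some computed cases of the class; for further cases it may hold less often.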